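Let us start at the board. The forecaster could see two structures, the bonds that change, the level and the medium; it could see no number of the calculation. We draw the same thing: `O=[C:8]1[CH:5]=[CH:3][C@H:2]1Cc1ccccc1>>O=[C:8]=[CH:5]/[CH:3]=[CH:2]\Cc1ccccc1`. On the left stands a four-membered ring made of C8, C5, C3 and C2. C8 carries the carbonyl oxygen, C5 and C3 share the ring double bond, and C2 is the saturated ring carbon with the benzyl group on it. On the right stands an open chain, with C8 doubly bonded to both oxygen and C5, and with C3 doubly bonded to C2. Reading across, C8-C2 breaks, C8-C5 rises to a double bond, C3-C2 rises to a double bond, and C5-C3 drops to a single bond.

As drawn, from left to right, this step is an electrocyclic ring opening of a cyclobutenone to a vinylketene.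

Now we follow the forecaster from those drawings. The forecaster reasoned that the electrons of the breaking bond would flow into the double bond between C3 and C5. It reasoned that the ring would unfold in one motion, with cleavage and rotation of the two ends going on at once. It thought the carbonyl oxygen on C8 should lower the barrier against the same ring without a carbonyl because the lone pairs of the oxygen would stabilize the growing ketene end. The forecaster judged the benzyl group on C2 to be a simple alkyl-type group that should influence the barrier modestly. The forecaster expected C8-C2 at the transition state to be stretched well beyond its normal length but not yet severed. It pictured a transition state roughly midway along the path.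

With those expectations on the board, we turn to the calculation and take the path itself. The path runs in one stage.

Next we take the breaking bond. The optimised reactant has a C8-C2 distance of 1.57 Å at the reactant end of the path, and the saddle point on the path has a C8-C2 distance of 2.11 Å at the transition state. The forecast of 2.12 Å for C8-C2 was 0.01 Å too long, which counts as a hit.

We need a scale for the other bonds. By bond order is meant the Wiberg bond order in the IAO basis, by charge the IAO charge, at B3LYP-D3(BJ)/def2-SVP. At the transition state we find a bond order of 0.42 for C8-C2 at the transition state. Around the ring stand a bond order of 1.33 for C8-C5, a bond order of 1.34 for C3-C2 and a bond order of 1.43 for C5-C3. C8-C2 has made 58% of its change in bond order. On the position of this point along the path, the blind forecast that the transition state would be central holds: the saddle point is central.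

We look next at the two ends of the breaking bond. The carbonyl end shows C8 with a charge of 0.37 e at the reactant end of the path and C8 with a charge of 0.39 e at the transition state. The end that bears the benzyl group shows C2 with a charge of -0.15 e at the reactant end of the path and C2 with a charge of -0.21 e at the transition state.

Now the climb itself, and we fix our terms before anything else. Energies are given in free energy (low modes after Grimme, 1 atm) at ωB97M-V/def2-TZVP//B3LYP-D3(BJ)/def2-SVP in the gas phase, unless something else is named, and a barrier is counted from the reactant at its lowest located minimum. Across the whole step we write down a reaction energy of -4.3 kcal/mol in free energy (low modes after Grimme, 1 atm) between the separate, relaxed molecules of the two sides at ωB97M-V/def2-TZVP//B3LYP-D3(BJ)/def2-SVP in the gas phase. Going from the gas phase to the SMD (solvation model based on density) continuum model of toluene at B3LYP-D3(BJ)/def2-SVP, in electronic energy, moves the barrier, counted from the reactant at its lowest located minimum, by 0.8 kcal/mol, which counts as about the same. Going from the gas phase to the SMD (solvation model based on density) continuum model of acetonitrile at B3LYP-D3(BJ)/def2-SVP, in electronic energy, raises the barrier, counted from the reactant at its lowest located minimum, by 1.5 kcal/mol.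

Last comes the height of the barrier itself. The barrier in free energy (low modes after Grimme, 1 atm) above the reactant at its lowest located minimum in the gas phase, always with the saddle point and the minima on both sides as optimised at B3LYP-D3(BJ)/def2-SVP, comes to 27.1 kcal/mol at B3LYP-D3(BJ)/def2-SVP, 26.1 kcal/mol at B3LYP/6-31G(d), 29.1 kcal/mol at M06-2X/def2-TZVP, 31.0 kcal/mol at ωB97X-D/6-311+G(d,p) and 29.9 kcal/mol at ωB97M-V/def2-TZVP. The blind forecast of 28.0 kcal/mol for the barrier in free energy (low modes after Grimme, 1 atm) above the reactant at its lowest located minimum at ωB97M-V/def2-TZVP//B3LYP-D3(BJ)/def2-SVP in the gas phase was 1.9 kcal/mol too low, which counts as a hit.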